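`C[C:10](C)=[CH2:6].Fc1c(F)c(F)c([C:7](=[O:2])[O:3][OH:1])c(F)c1F>>C[C:10]1(C)[CH2:6][O:1]1.Fc1c(F)c(F)c([C:7]([OH:2])=[O:3])c(F)c1F`

`C[C:10](C(F)(F)F)=[CH2:6].Fc1c(F)c(F)c([C:7](=[O:2])[O:3][OH:1])c(F)c1F>>C[C@@:10]1(C(F)(F)F)[CH2:6][O:1]1.Fc1c(F)c(F)c([C:7]([OH:2])=[O:3])c(F)c1F`

One class holds both reactions shown: taken from left to right as drawn, either one is an epoxidation of an alkene by a peracid (the Prilezhaev reaction).

A single group separates the two drawings: where the methyl member has a methyl group on C10, the trifluoromethyl member has a trifluoromethyl group. The left-hand side of either reaction holds two molecules. One is an alkene, whose methylene carbon C6 is double-bonded to C10. The other is pentafluoroperbenzoic acid, whose carbon C7 carries O2 as a double-bonded oxygen and O3 as a single-bonded one, with O3 joined to O1 and O1 carrying H1. The right-hand side also holds two molecules: an epoxide, which is a three-membered ring of two carbons and one oxygen, and pentafluorobenzoic acid. In both reactions the new bonds are C6-O1 and C10-O1, which close the ring, and H1-O2, which gives the acid its hydroxyl group. O1-H1 and O1-O3 are gone. C6-C10 drops to a single bond. C7-O2 drops to a single bond, and O3-C7 rises to a double bond. The changed group stands directly on C10, one of the atoms whose bonds change: on the left on a carbon of the double bond, on the right on a ring carbon of the epoxide.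

Right-hand side less left-hand side, taken between the separate, relaxed molecules of the two sides: that is either member's reaction energy; the four reaction energies are electronic energies, computed for the gas phase; structures are not part of the comparison: reactants and products are those optimised at B3LYP-D3(BJ)/def2-SVP for both levels; lower means further towards the negative; at 1.0 kcal/mol or less apart, two reaction energies are too close to call.

Taken at M06-2X/def2-TZVP, the reaction energy is -56.0 kcal/mol in the methyl member's case and -54.7 kcal/mol in the trifluoromethyl member's; the methyl member's reaction energy is the lower of the two, by 1.3 kcal/mol.

At ωB97M-V/def2-TZVP the reaction energy of the methyl member is -52.5 kcal/mol and that of the trifluoromethyl member -51.2 kcal/mol: a difference of 1.3 kcal/mol, and the methyl member lies lower.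

The difference, the trifluoromethyl member's reaction energy less the methyl member's, is itself a reaction energy: that of a formal exchange, the trifluoromethyl member's reaction run forwards and the methyl member's run backwards.

From M06-2X/def2-TZVP to ωB97M-V/def2-TZVP, +3.5 kcal/mol is the shift of the methyl member's reaction energy and +3.5 kcal/mol that of the trifluoromethyl member's: the difference stays at +1.3 kcal/mol, the same to the tenth.

For this class the count runs over 756 pairs, which draw on 492 reactions: a pair's difference changes by a median of 0.2 kcal/mol, against 3.1 kcal/mol for a reaction energy alone, both as sizes; in eight pairs out of ten the change is 0.4 kcal/mol or less; a lower member is named at M06-2X/def2-TZVP in 420 pairs; at ωB97M-V/def2-TZVP that member stays lower in 391, gives way in none, and the call is too close in 29; this pair was itself counted for the class.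

In the case of one more pair from this class, the difference at M06-2X/def2-TZVP serves as the estimate at ωB97M-V/def2-TZVP, to within 0.4 kcal/mol eight times out of ten; the ranking is kept in 391 of 420 ranked pairs; for a single reaction energy the median shift is 3.1 kcal/mol: at least twice a difference's 0.2 kcal/mol; the counts compare one setting with the other and give no verdict on either level.

The rule holds exactly here: the difference is the same to the tenth at both settings; and the methyl member keeps the lower reaction energy from M06-2X/def2-TZVP to ωB97M-V/def2-TZVP.

How often such an estimate holds was counted on some computed cases of the class; for further cases it may hold less often.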